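Start with what sits on the reacting carbons of `C[C:9](=[CH:1]/O)/[C:7](N)=[CH:2]/N`. C1 is one end of a four-carbon chain and carries a hydroxy group. C2 is the other end and carries an amino group. Between them stand C9, which bears a methyl group, and C7, which bears the second amino group. The chain is drawn with two double bonds, one at each end, and a single bond in the middle.

In the product `C[C:9]1=[C:7](N)[CH:2](N)[CH:1]1O` the two ends are joined, so a ring of four carbons closes. C1-C2 forms. C9-C1 drops to a single bond, and C7-C2 drops to a single bond as well. C7-C9 rises to a double bond. Nothing is cut loose, and the hydroxy and amino groups at the ends finish on saturated ring carbons.

What would one expect from the drawings alone? The forecaster reasoned that the lone pairs of the three heteroatom groups are conjugated with the open chain and that ring closure would remove this stabilisation at C1 and C2. It reasoned that the closure should therefore cost energy, and it expected the transition state to be late. The forecaster pictured a single pericyclic passage, since no proton transfer or other bond event would accompany the closure. For the height, the forecaster thought of the unsubstituted closure as a demanding process, and it expected the lost conjugation to add to the cost.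

Now the path itself. Two conventions are needed: barriers are counted from the minimum at the reactant end of the path; unless something else is named they are given in electronic energy, in the gas phase, at B3LYP-D3(BJ)/def2-SVP, and bond orders are Wiberg bond orders in the IAO basis.

The thing to watch is the gap between the two chain ends. At the start, 1% into the stretch of the path in which the bonds change, the electronic energy at B3LYP-D3(BJ)/def2-SVP in the gas phase stands at 18.6 kcal/mol above the minimum at the reactant end of the path; C1-C2 is 2.68 Å long (bond order 0.09).

Where along this stretch does the top of the hill come? The calculation finds that the transition state lies at 59% of the stretch of the path in which the bonds change. On the position of the transition state: the blind forecast that the transition state would be late does not hold: judged by how far the bond changes have come, the transition state is central.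

Beyond the top, look again at the same pair of carbons: 76% into the stretch of the path in which the bonds change, the electronic energy at B3LYP-D3(BJ)/def2-SVP in the gas phase stands at 35.1 kcal/mol above the minimum at the reactant end of the path; C1-C2 is 1.99 Å long (bond order 0.69).

Does the path show any second event? On the shape of the path: the blind forecast that the path would run in one stage holds: along the path the bonds change in one stage.

That leaves the height of the hill. The calculation gives a 40.5 kcal/mol barrier in electronic energy above the minimum at the reactant end of the path at B3LYP-D3(BJ)/def2-SVP in the gas phase. On the same geometries, the second method gives a 41.1 kcal/mol barrier in electronic energy above the minimum at the reactant end of the path at ωB97M-V/def2-TZVP//B3LYP-D3(BJ)/def2-SVP in the gas phase. On the height: the blind forecast of 38.0 kcal/mol for the barrier in electronic energy above the minimum at the reactant end of the path at B3LYP-D3(BJ)/def2-SVP in the gas phase came out 2.5 kcal/mol too low.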